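What happens to the ring opening of this lactone when the 4-pyridyl group is exchanged for a (trimethylsilyl)methyl group?

Start with what the drawings show. The 4-pyridyl member starts from `O=C1C/C(=C/c2ccncc2)O1` and the other member from `C[Si](C)(C)C/C=C1/CC(=O)O1`. Each is a four-membered ring with one exocyclic carbon-carbon double bond. With labels on the reacting atoms, the 4-pyridyl reaction is drawn as `O=[C:8]1[CH2:3]/[C:5](=C/c2ccncc2)[O:4]1>>O=[C:8]=[CH2:3].C(c1ccncc1)=[C:5]=[O:4]`. Around the ring run C8, C3, C5 and O4, and C8 bears the carbonyl oxygen. C3-C5 and C8-O4 break, while C3-C8 and O4-C5 rise to double bonds. The products are two ketenes. The group that differs stands on the exocyclic carbon, and that carbon is bonded to C5. The group sits next to a reacting atom and not on one.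

From these structures the forecaster expected negative character to gather on the exocyclic carbon as the ketene formed. It reasoned that the electron-poor 4-pyridyl ring would conjugate with the forming ketene and would pull density out of that carbon. The forecaster argued that conjugation in the reactant would offset part of this, but that a ketene would gain more from an aryl group than the reactant would. It thought that the (trimethylsilyl)methyl group would offer no conjugation and would push density toward that carbon. The forecaster concluded that the 4-pyridyl member would have the lower barrier, and it guessed a figure for the gap.

A word on the footing: the level is ωB97M-V/def2-TZVP//B3LYP-D3(BJ)/def2-SVP in the gas phase and the energies are given in electronic energy, unless something else is named; a barrier is counted from the reactant at its lowest located minimum. The blind forecast that the 4-pyridyl member would have the lower barrier holds: the barrier in electronic energy above the reactant at its lowest located minimum at ωB97M-V/def2-TZVP//B3LYP-D3(BJ)/def2-SVP in the gas phase for the 4-pyridyl member, 44.9 kcal/mol, is lower than that for the (trimethylsilyl)methyl member, 51.4 kcal/mol. For the width of the gap, the blind forecast of 3.0 kcal/mol for the gap by which the 4-pyridyl member would lie below the other, both barriers taken in electronic energy above the reactant at its lowest located minimum at ωB97M-V/def2-TZVP//B3LYP-D3(BJ)/def2-SVP in the gas phase, came out 3.5 kcal/mol too small. In the calculation, the barrier in electronic energy above the reactant at its lowest located minimum at ωB97M-V/def2-TZVP//B3LYP-D3(BJ)/def2-SVP in the gas phase of the (trimethylsilyl)methyl member lies 6.5 kcal/mol above that of the 4-pyridyl member.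

Now look inside each transition state. To describe how far each ring bond has come, bond orders are Wiberg bond orders in the IAO basis, at B3LYP-D3(BJ)/def2-SVP. Take the two breaking ring bonds in turn: C8-O4 is further along than C3-C5 at the transition state of the 4-pyridyl member, and C8-O4 is further along than C3-C5 at the transition state of the (trimethylsilyl)methyl member. Setting the pair side by side, the two members are about the same in the C3-C5 distance, the C8-O4 distance, the share of its change in bond order that C3-C5 has made and the share of its change in bond order that C8-O4 has made, all at the transition state. As for the place of the saddle point on the path, the transition state is central in both members.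

Where the step ends is the remaining question: the reaction energy in electronic energy between the separate, relaxed molecules of the two sides at ωB97M-V/def2-TZVP//B3LYP-D3(BJ)/def2-SVP in the gas phase for the (trimethylsilyl)methyl member, 30.7 kcal/mol, is higher than that for the 4-pyridyl member, 27.3 kcal/mol. Finally, a second look at the two barriers: the barrier in electronic energy above the reactant at its lowest located minimum at B3LYP-D3(BJ)/def2-SVP in the gas phase for the 4-pyridyl member, 43.5 kcal/mol, is lower than that for the (trimethylsilyl)methyl member, 48.8 kcal/mol.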